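The question is which bonds change in the step `COC(=O)[C:9]1(C(=O)OC)[CH2:5][N:7]1c1ccc(Br)cc1>>COC(=O)[C-:9](C(=O)OC)[N+:7](c1ccc(Br)cc1)=[CH2:5]`, what its barrier is in two kinds of calculation, where it stands among the steps of its class, and what to allow for on a next step of that class. C9 carries two methyl ester groups, each joined through its carbonyl carbon. N7 carries a phenyl ring, joined through one ring carbon, and the ring carbon opposite that one bears a bromine atom. C5 is a methylene carbon with two hydrogens. The step drawn here, read from left to right, is a ring opening of an aziridine to an azomethine ylide. In the reactant, C9, C5 and N7 form a three-membered ring. C9 has four single bonds, to C5, N7 and the two carbonyl carbons, and bears no hydrogen. N7 has three single bonds, to C5, C9 and the phenyl ring, and bears no hydrogen either. C5 has single bonds to C9 and N7 beside its two hydrogens. The molecule is drawn with no formal charges. In the step, C9-C5 breaks, which opens the three-membered ring. N7-C5 rises to a double bond. One molecule gives one molecule, with the same atoms on both sides. The product is an open chain of C5, N7 and C9: C5 is now a methylene end doubly bonded to N7, N7 bears a formal positive charge and keeps its phenyl ring, and C9 bears a formal negative charge and keeps both ester groups, with three bonds drawn, to N7 and the two carbonyl carbons. Barriers from the reactant at its lowest located minimum, in electronic energy, in the gas phase, on geometries optimised at B3LYP-D3(BJ)/def2-SVP. 28.6 kcal/mol at B3LYP-D3(BJ)/def2-SVP, 34.9 kcal/mol at ωB97M-V/def2-TZVP: this step's barrier moves by +6.3 kcal/mol between the two. Of its class 57 steps are computed alike: for them that move has a median of +8.1 kcal/mol, and eight of ten lie between +7.3 kcal/mol and +8.3 kcal/mol: this step lies under the lower end of that span. In eight of ten or more of these steps the class's median, added to the barrier at B3LYP-D3(BJ)/def2-SVP, gave the barrier at ωB97M-V/def2-TZVP to within 0.8 kcal/mol: on a next step of the class computed alike allow for that much. For this step the sum is 36.7 kcal/mol and the barrier at ωB97M-V/def2-TZVP 34.9 kcal/mol: 1.8 kcal/mol apart, outside the allowance.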